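Here is a fork, and you start from the same two molecules on both branches. One is the sulfine `CCC/[C:3](C)=[S+:4]/[O-:1]`, the other the alkyne `C1CC1[C:6]#[CH:7]`. What differs between the branches is which alkyne carbon goes to which end of the sulfine. Read the labels with me. C3 carries a propyl group and a methyl group and is drawn double to S4; S4 carries O1, with a formal plus on sulfur and a formal minus on oxygen. In the alkyne, C6 bears the cyclopropane ring and C7 bears a hydrogen. So C6 is the substituted carbon.

What must happen? C3 and O1 are the two ends that take up the alkyne, and each branch makes two new bonds. Here is one pairing: `CCC/[C:3](C)=[S+:4]/[O-:1].C1CC1[C:6]#[CH:7]>>CCC[C@:3]1(C)[S:4][O:1][CH:7]=[C:6]1C1CC1`. C3-C6 forms, O1-C7 forms, and the substituted carbon lands on C3.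

The substituted carbon at carbon path: this sulfine has two forms, and this step starts from the one with the larger group on carbon across from the oxygen; its barrier and reaction energy count from that form alone.

Here is the other pairing: `CCC/[C:3](C)=[S+:4]/[O-:1].C1CC1[C:6]#[CH:7]>>CCC[C@@:3]1(C)[S:4][O:1][C:6](C2CC2)=[CH:7]1`. The alkyne has turned round: C3-C7 forms, O1-C6 forms, and the substituted carbon lands on O1.

The substituted carbon at oxygen path: this sulfine has two forms, and this step starts from the one with the larger group on carbon across from the oxygen; its barrier and reaction energy count from that form alone.

Some things are common to both branches. C3-S4 drops to a single bond. The triple bond C6-C7 is drawn double in the product. Each product holds a new ring of five atoms: C3, S4, O1, C6 and C7. At the transition state of each branch, too, the reacting atoms form a ring of five atoms.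

One convention before you go on: by bond order is meant the Wiberg bond order in the IAO basis, by charge the IAO charge, at B3LYP-D3(BJ)/def2-SVP. Now two questions are open. How high is the barrier on each branch? And how do the two new bonds stand against each other at each transition state?

Where on the path do these transition states stand? The transition state is early in both paths.

Now the energies, and how to read them: unless the sentence names something else, read every energy as electronic energy at ωB97M-V/def2-TZVP on geometries from B3LYP-D3(BJ)/def2-SVP in the gas phase and every barrier as measured from the separated molecules. How high is each barrier? In the calculation, from the substituted carbon at carbon path to the substituted carbon at oxygen path the barrier in electronic energy above the separated molecules at ωB97M-V/def2-TZVP//B3LYP-D3(BJ)/def2-SVP in the gas phase goes down by 3.3 kcal/mol, from 26.8 kcal/mol to 23.5 kcal/mol. What is the verdict between the two? The substituted carbon at oxygen path is favoured over the substituted carbon at carbon path, of the paths computed. For comparison, the method behind the geometries gives its own pair: the barrier in electronic energy above the separated molecules at B3LYP-D3(BJ)/def2-SVP in the gas phase on the substituted carbon at carbon path, 17.0 kcal/mol, is higher than that on the substituted carbon at oxygen path, 14.2 kcal/mol. And the products of the two branches? The reaction energy in electronic energy between the separate, relaxed molecules of the two sides at ωB97M-V/def2-TZVP//B3LYP-D3(BJ)/def2-SVP in the gas phase on the substituted carbon at oxygen path, -49.3 kcal/mol, is lower than that on the substituted carbon at carbon path, -46.8 kcal/mol.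

What sets the two transition states apart? The two paths are about the same in the mean share of their change in bond order that the two forming bonds have made and the charge on C3, all at the transition state. The difference lies in the balance between the new bonds. On the branch with the substituted carbon at C3, which new bond has come further? C3-C6 and O1-C7 are about equally far along at the transition state of the substituted carbon at carbon path. And with the alkyne turned round? C3-C7 is further along than O1-C6 at the transition state of the substituted carbon at oxygen path. Expressed as one number, the synchronicity at the transition state of the substituted carbon at carbon path, 1.00, is larger than that at the transition state of the substituted carbon at oxygen path, 0.71.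

Now look at the charges on the alkyne carbons, the atoms that swap partners between the branches. The calculation finds -0.09 e on C6 at the transition state of the substituted carbon at carbon path and -0.13 e on C7. With the alkyne turned round, it finds -0.26 e on C7 at the transition state of the substituted carbon at oxygen path and 0.05 e on C6. And O1 itself, the atom with the formal minus in the sulfine? The charge on O1 at the transition state of the substituted carbon at carbon path, -0.69 e, is more positive than that at the transition state of the substituted carbon at oxygen path, -0.75 e.

Does the charge on O1 at the transition state go along with the barrier here?

In this pair the lower barrier in electronic energy above the separated molecules at ωB97M-V/def2-TZVP//B3LYP-D3(BJ)/def2-SVP in the gas phase goes with the more negative charge on O1 at the transition state.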